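`[CH2:9]=[N+:6]=[N-:8].C/[CH:5]=[CH:4]/CO>>C[C@@H:5]1[CH2:9][N:6]=[N:8][C@H:4]1CO`

`[CH2:9]=[N+:6]=[N-:8].C/[CH:5]=[CH:4]/C>>C[C@H:5]1[CH2:9][N:6]=[N:8][C@@H:4]1C`

The pair shown is made of two reactions of a single class: from left to right as drawn, a 1,3-dipolar cycloaddition of a diazo compound to an alkene each time.

The hydroxymethyl member carries a hydroxymethyl group on C4 where the methyl member carries a methyl group. On the left-hand side of each reaction stand two molecules: the diazo compound, with its chain of C9, N6 and N8, and an open-chain alkene with its double bond C5-C4. On the right-hand side stands one molecule, with a ring of five atoms made up of C4, C5, C9, N6 and N8. The right-hand side has two bonds that the left-hand side lacks: C9-C5 and N8-C4. No bond is gone outright, but C5-C4 drops to a single bond, and C9-N6 drops to a single bond. The changed group sits directly on C4 on both sides: on the left-hand side on an alkene carbon, on the right-hand side on a ring carbon bonded to N8 and C5.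

A difference of 1.0 kcal/mol or less is too close to call; above that, the lower reaction energy is the more negative or less positive one; the structures of reactants and products were optimised once, in the gas phase, and both media use them; a reaction energy is, for both members, the difference between the separate, relaxed molecules of the two sides, left-hand side subtracted from right-hand side; the level B3LYP-D3(BJ)/def2-SVP and electronic energy are common to the four reaction energies.

The reaction energies in the gas phase are -35.5 kcal/mol (the hydroxymethyl member) and -33.0 kcal/mol (the methyl member); the hydroxymethyl member's reaction energy is the lower of the two, by 2.5 kcal/mol.

In a conductor-like polarizable continuum model of toluene the hydroxymethyl member shows a reaction energy of -36.0 kcal/mol, the methyl member one of -34.2 kcal/mol; the difference comes to 1.8 kcal/mol, and the lower value belongs to the hydroxymethyl member.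

The methyl member's reaction energy less the hydroxymethyl member's equals the energy of an exchange on paper, in which the methyl member's reaction runs forwards and the hydroxymethyl member's backwards.

The step from the gas phase to the conductor-like model of toluene changes the reaction energy of the hydroxymethyl member by -0.5 kcal/mol and that of the methyl member by -1.2 kcal/mol; that takes the difference from +2.5 kcal/mol to +1.8 kcal/mol: a change of 0.7 kcal/mol.

From 150 reactions of this class 132 pairs were formed and counted: this change of medium shifts a reaction energy by 0.9 kcal/mol and the difference within a pair by 0.3 kcal/mol, median sizes; in eight pairs out of ten the difference changes by at most 0.7 kcal/mol; of 92 pairs with a lower member in the gas phase, that member is still the lower in the conductor-like model of toluene in 88, the other one in none, and the call is too close in 4; that count includes this pair.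

If a further pair from the class is to be judged, no correction is applied: the difference in the gas phase is taken over in the conductor-like model of toluene, and eight times out of ten that misses by 0.7 kcal/mol or less; the lower member stays the lower in 88 of 92 pairs that can be ranked; for a single reaction energy the median shift is 0.9 kcal/mol, two times the difference's 0.3 kcal/mol or more; whether the continuum model is right in itself, these counts do not say.

This pair: a change of 0.7 kcal/mol in the difference, within the 0.7 kcal/mol that covers eight pairs in ten; the ranking is the same both times: the hydroxymethyl member lies lower in the gas phase and in the conductor-like model of toluene.

How often such an estimate holds was counted on some computed cases of the class; for further cases it may hold less often.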